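Look at what sits on the reacting atoms in `Fc1cc(F)cc([C:4]#[N+:2][S-:3])c1.FC(F)(F)[C:6]#[CH:5]>>Fc1cc(F)cc(-[c:4]2[n:2][s:3][c:6](C(F)(F)F)[cH:5]2)c1`: C4 carries a phenyl ring with fluorine atoms at both meta positions, C6 carries a trifluoromethyl group, and C5 carries one hydrogen. The step drawn here, read from left to right, is a 1,3-dipolar cycloaddition of a nitrile sulfide to an alkyne.

The nitrile sulfide, `Fc1cc(F)cc([C:4]#[N+:2][S-:3])c1`, is a chain of three atoms: carbon, nitrogen and sulfur. C4 is triple-bonded to N2, and S3 is singly bonded to N2. N2 holds a formal plus charge and S3 a formal minus charge. S3 has N2 as its one neighbour, and C4 has the aryl ring as its one other neighbour. On that ring, each fluorine atom stands two ring bonds from the carbon that holds C4, and the two ring positions next to that carbon bear hydrogen.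

The alkyne, `[CH:5]#[C:6]C(F)(F)F`, is trifluoropropyne. C5 is its terminal carbon and C6 its inner carbon, and C5-C6 is drawn as a triple bond.

Two bonds form. C4-C5 joins the carbon that bears the aryl ring to the carbon that bears the hydrogen. S3-C6 joins the sulfur to the carbon that bears the trifluoromethyl group. N2 takes on no new bond. C4-N2 and C5-C6 both remain as bonds, and neither is drawn triple in the product.

The product holds one new five-membered ring, an isothiazole, and its drawing carries no formal charges. S3 is now bonded to both N2 and C6, and C5 now has C4 as a neighbour.

Counted from the separated molecules: electronic energies, gas phase, geometries from B3LYP-D3(BJ)/def2-SVP throughout. At M06-2X/def2-TZVP this step's barrier is 9.2 kcal/mol, at ωB97M-V/def2-TZVP 7.8 kcal/mol: a move by -1.4 kcal/mol. Of its class 298 steps are computed alike: for them that move has a median of -1.8 kcal/mol, and eight of ten lie between -2.5 kcal/mol and -1.2 kcal/mol: this step lies inside that span. In eight of ten or more of these steps the class's median, added to the barrier at M06-2X/def2-TZVP, gave the barrier at ωB97M-V/def2-TZVP to within 0.7 kcal/mol: on a next step of the class computed alike allow for that much. For this step too the sum came within the allowance: 7.4 kcal/mol, 0.4 kcal/mol from its barrier at ωB97M-V/def2-TZVP.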